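`CC(C)Cc1cccc(-[c:8]2[n:3][s:7][c:1](=O)[o:9]2)c1`

The bonds that have to be broken are C8-O9 and S7-C1, and the bonds that change their order are C8-N3 and C1-O9, as the reaction drawn here sets out: `CC(C)Cc1cccc(-[c:8]2[n:3][s:7][c:1](=O)[o:9]2)c1>>CC(C)Cc1cccc([C:8]#[N+:3][S-:7])c1.O=[C:1]=[O:9]`. As drawn, from left to right, this step is a loss of carbon dioxide from a 1,3,4-oxathiazol-2-one to a nitrile sulfide. The reactant, `CC(C)Cc1cccc(-[c:8]2[n:3][s:7][c:1](=O)[o:9]2)c1`, holds a five-membered ring whose atoms run C8, N3, S7, C1, O9 and back to C8. Every atom of that ring is a reacting atom, and the ring as drawn has no atom outside this set of five.

Each of these atoms has its own surroundings. C8 is bonded to N3 and O9 in the ring, and it bears the benzene ring as its one substituent. That benzene ring carries an isobutyl group, attached through its methylene end, in the meta position relative to C8. C1 stands between S7 and O9 and bears an exocyclic carbonyl oxygen. N3, S7 and O9 carry no substituent, and each has just its two ring neighbours.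

Two bonds break in this step, and they lie on opposite sides of the ring. C8-O9 is lost at the carbon that bears the aryl group, and S7-C1 is lost at the carbonyl carbon. The ring is cut into two fragments by these two breaks. One fragment holds C8, N3 and S7, still joined through the carbon-nitrogen and nitrogen-sulfur links, with the aryl group still on C8. This is the product `CC(C)Cc1cccc([C:8]#[N+:3][S-:7])c1`, where C8-N3 is drawn as a triple bond, with a formal positive charge on N3 and a formal negative charge on S7. The other fragment holds C1, O9 and the carbonyl oxygen. This is `O=[C:1]=[O:9]`, and in it C1-O9 rises to a double bond. The isobutyl group and the benzene ring are drawn the same on both sides of the reaction. No new pair of atoms becomes bonded anywhere in the step.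

At B3LYP-D3(BJ)/def2-SVP in the gas phase: electronic energies, counted from the minimum at the reactant end of the path; a bond's progress is the share made of its change in Wiberg bond order between the path's two ends. 33.5 kcal/mol is the barrier, +8.3 kcal/mol the reaction energy. At the saddle point C8-O9 measures 2.05 Å (bond order 0.27) and S7-C1 measures 2.19 Å (bond order 0.53). There the two breaking bonds have come 62% of their way on the mean; in its class, 44 steps computed alike, the median is 62% and eight of ten lie between 61% and 63%: this step lies at that median. Cut in two at their median reaction energy, +8.6 kcal/mol, these steps stand so: the less uphill half has its saddle points at a median of 62%, the other half at 62%: within a point of each other: in this class the two halves do not part; this step is of the less uphill half. Three classes, computed alike and ordered by their median reaction energies, each with that median and, behind it, the median of how far the bonds have come at its saddle points: 196 steps of the kind a retro-Diels-Alder loss of dinitrogen from the bicyclic adduct of an azine and an alkene: -35.2 kcal/mol, 39%; 120 steps of the kind a propargyl Claisen-type [3,3]-sigmatropic rearrangement to an allene: -24.9 kcal/mol, 38%; this step's own class, 44 steps: +8.6 kcal/mol, 62%. In 100 of every 100 steps of this step's class the bond that stands in C8-O9's place is further along at the saddle point than the one in S7-C1's, in 0 the other way round; in 0 the two are level or no call can be made; in this step C8-O9 is the further along. A next step of this step's class has one point to allow for around the class's median: eight of ten or more of its steps keep within that. On the same geometries the more reliable ωB97M-V/def2-TZVP gives this step a barrier of 41.0 kcal/mol. ωB97M-V/def2-TZVP also gives this step a reaction energy of +17.1 kcal/mol, though it may overshoot there. At ωB97M-V/def2-TZVP the median reaction energy for this step's class would be about +18 kcal/mol in place of +8.6 kcal/mol.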